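A: Every bond stays in place across this step, and the start and end are drawn alike.

B: Here are the two structures: `[nH]1c(-c2ccc(cc2)Br)[cH:10][c:5](-[c:4]2[c:7](ccc([cH:2]2)OC)[O:8]C)[c:6]([C:9]#N)/c1=N\[H]`, named case A, and `O(c1c[c:12]([c:18]([cH:15]c1)-[c:11]1[n:13](c(=S)[nH]c(=O)[cH:16]1)[CH2:14]C(N)=O)OC)C`, named case B.

A: Each shows the passage of two linked aromatic rings through a common plane.

B: Each axis joins a benzene ring carrying two methoxy groups to a six-membered ring holding nitrogen, through C4-C5 in case A and C11-C18 in case B. OrbMol v2 (a neural network potential) produced the energies and geometries.

A: The benzene rings differ in where the second methoxy group sits, and the partner rings part ways further. Case A has a single ring nitrogen, a cyano group and a bromophenyl ring on its partner. Case B has two ring nitrogens, a carbon bonded to sulfur, a carbonyl group and an amide side chain on N13.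

B: These molecules differ in more than the groups next to the axis.

A: At each axis two ring carbons are bonded, and the neighbouring atoms tell the two apart. Next to the axis of case A, C7 bears a methoxy group, C2 bears a hydrogen, C6 bears a cyano group and C10 bears a hydrogen. Next to the axis of case B, C16 bears a hydrogen, N13 bears a methylene carbon, C15 bears a hydrogen and C12 bears a methoxy group.

B: Case B thus has a ring nitrogen among its neighbours, whereas all four in case A are carbons. In the flat form of case A C7 lines up with C10, and C2 with C6. Going through the plane brings N13 of case B past C15 and C16 past C12.

A: And the method behind the calculation?

B: The potential aims to copy ωB97M-V with def2-TZVPD.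

A: What sets the zero for the energies?

B: Barriers start from the first minimum, in gas-phase electronic energy.

A: The path of the first drawing crosses a saddle point 9.7 kcal/mol above the start for case A.

B: One starting conformer of each molecule was followed.

A: How far does the ring turn along that path?

B: At the transition state the twist of one ring against the other of case A comes to 0°; it is about 55° at the start and about 55° at the end. The torsion C7-C4-C5-C6 of case A measures -179° at the transition state.

A: Now label the contacts. O8 belongs to the methoxy group on C7, H10 sits on C10, H2 sits on C2, and C9 is the cyano carbon on C6.

B: At the saddle point, where C7 of case A meets C10, O8···H10 is down to 1.93 Å. At the transition state, where C2 of case A meets C6, H2···C9 is down to 2.03 Å.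

A: The frame of the molecule takes part as well. The angle C4-C5-C6 of case A goes from 121° at the start to 125° in the transition structure and to 121° at the end. C4-C5 of case A moves from 1.48 Å through 1.50 Å in the transition structure to 1.48 Å.

B: End minus start of case A is 0.2 kcal/mol, too little to call one the lower.

A: Turn to the second drawing, where the path costs a barrier of 19.5 kcal/mol for case B. The second minimum of case B sits 1.6 kcal/mol above the first.

B: At the transition state the twist about C11-C18 of case B comes to 11°; it is about 70° at the start and about 75° at the end. H14 sits on the methylene carbon attached to N13, and H15 sits on C15. Where N13 of case B passes C15, H14···H15 closes to 1.94 Å at the saddle point.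

A: Each molecule has a single computed saddle point here, and more may exist.

B: Set the two paths side by side, then.

A: Case B has the higher barrier, 9.8 kcal/mol above that of case A.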